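Question: how do the two orientations in which `COC[N:5]=[N+:4]=[N-:6]` can add to `FC(F)(F)OC[C:9]#[CH:3]` compare at their transition states and in their barriers?

Answer. Start with what the drawings show. In the azide, N5 carries a methylene that leads to the methoxy oxygen. N4 is the central nitrogen, and N6 is the terminal nitrogen, which bears no substituent. In the alkyne, C3 and C9 share the triple bond. C3 carries only hydrogen, while C9 carries a methylene that leads to the oxygen of the trifluoromethoxy group.

The fork lies in how these four atoms pair up. The substituted carbon at terminal nitrogen path is `COC[N:5]=[N+:4]=[N-:6].FC(F)(F)OC[C:9]#[CH:3]>>COC[n:5]1[n:4][n:6][c:9](COC(F)(F)F)[cH:3]1`, in which N5-C3 and N6-C9 form. The substituted carbon at substituted nitrogen path is `COC[N:5]=[N+:4]=[N-:6].FC(F)(F)OC[C:9]#[CH:3]>>COC[n:5]1[n:4][n:6][cH:3][c:9]1COC(F)(F)F`, in which N5-C9 and N6-C3 form. Two bonds form on each path, and each path closes a five-membered ring of three nitrogens and two carbons. The products are `COC[n:5]1[cH:3][c:9](COC(F)(F)F)[n:6][n:4]1` and `COC[n:5]1[n:4][n:6][cH:3][c:9]1COC(F)(F)F`. In the second product the two side groups stand on neighbouring ring atoms, N5 and C9. In the first product C3 lies between the ring atoms that carry them.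

From the structures one would expect a close contest between two effects. The forecaster reasoned that the pairing of N6 with C3 would favour the substituted carbon at substituted nitrogen path. It thought that the trifluoromethoxy group would pull only weakly across its methylene and that this bias would be small. The forecaster argued that the two side groups would repel each other on neighbouring atoms in that same path. It expected that they would stay out of each other's reach in the other path. The forecaster judged that this repulsion would outweigh the weak electronic bias. The forecaster expected that the substituted carbon at terminal nitrogen path would have the lower barrier.

The setting, unless another is named: electronic energy, ωB97M-V/def2-TZVP//B3LYP-D3(BJ)/def2-SVP, the gas phase, with a barrier measured from the separated molecules. Now the two barriers. The blind forecast that the substituted carbon at terminal nitrogen path would have the lower barrier does not hold: the barrier in electronic energy above the separated molecules at ωB97M-V/def2-TZVP//B3LYP-D3(BJ)/def2-SVP in the gas phase on the substituted carbon at terminal nitrogen path, 16.6 kcal/mol, and that on the substituted carbon at substituted nitrogen path, 16.7 kcal/mol, are about the same.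

Next come the transition states. By bond order is meant the Wiberg bond order in the IAO basis, at B3LYP-D3(BJ)/def2-SVP. On the substituted carbon at terminal nitrogen path, N5 approaches C3 and N6 approaches C9. N6-C9 at the transition state of the substituted carbon at terminal nitrogen path, 2.24 Å, is longer than N5-C3, 2.15 Å. N5-C3 and N6-C9 are about equally far along at the transition state of the substituted carbon at terminal nitrogen path.

The substituted carbon at substituted nitrogen path joins the same atoms the other way round, N5 to C9 and N6 to C3. N5-C9 at the transition state of the substituted carbon at substituted nitrogen path, 2.20 Å, is longer than N6-C3, 2.13 Å. At the transition state of the substituted carbon at substituted nitrogen path, N6-C3 and N5-C9 are about equally far along.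

As for where each saddle point sits along its path, the transition state is early in both paths.

Now the two paths from their common zero. The barrier in electronic energy above the separated molecules at ωB97M-V/def2-TZVP//B3LYP-D3(BJ)/def2-SVP in the gas phase of the substituted carbon at substituted nitrogen path and that of the substituted carbon at terminal nitrogen path lie 0.1 kcal/mol apart, which counts as about the same. The substituted carbon at terminal nitrogen path and the substituted carbon at substituted nitrogen path lie too close to name a winner.

What remains is to set the two saddle points side by side. The two paths are about the same in the mean share of their change in bond order that the two forming bonds have made and the synchronicity, all at the transition state.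

The products stand at the far end of each path. The reaction energy in electronic energy between the separate, relaxed molecules of the two sides at ωB97M-V/def2-TZVP//B3LYP-D3(BJ)/def2-SVP in the gas phase on the substituted carbon at terminal nitrogen path, -77.1 kcal/mol, and that on the substituted carbon at substituted nitrogen path, -77.4 kcal/mol, are about the same.

A last comparison concerns the same two saddle points. The barrier in electronic energy above the separated molecules at B3LYP-D3(BJ)/def2-SVP in the gas phase on the substituted carbon at substituted nitrogen path, 9.5 kcal/mol, is lower than that on the substituted carbon at terminal nitrogen path, 11.0 kcal/mol.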